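Question: what barrier does each of the two ways of joining the azide `O=[N+]([O-])c1ccc([N:3]=[N+:8]=[N-:9])cc1` to the alkene `N#CC[CH:7]=[CH2:2]` have, and do these barriers separate the two paths?

Both paths start from these same two molecules, and the difference lies in how their ends are paired. In the azide, N3 carries the aryl ring with its nitro group, N8 is the central nitrogen and N9 the terminal one. In the alkene, C2 is the methylene end of the double bond and C7 is the carbon that carries the cyanomethyl group. Each end of the azide must bond to one end of the alkene, and there are two ways to pair them.

The substituted carbon at terminal nitrogen path is drawn as `O=[N+]([O-])c1ccc([N:3]=[N+:8]=[N-:9])cc1.N#CC[CH:7]=[CH2:2]>>N#CC[C@@H:7]1[N:9]=[N:8][N:3](c2ccc([N+](=O)[O-])cc2)[CH2:2]1`. Here N3-C2 forms and N9-C7 forms. The substituted carbon at substituted nitrogen path is drawn as `O=[N+]([O-])c1ccc([N:3]=[N+:8]=[N-:9])cc1.N#CC[CH:7]=[CH2:2]>>N#CC[C@H:7]1[N:3](c2ccc([N+](=O)[O-])cc2)[N:8]=[N:9][CH2:2]1`. Here N3-C7 forms and N9-C2 forms. Each path makes two new bonds and gives a ring of five atoms, in which N3-N8 drops to a single bond and the bond between C2 and C7 drops to a single bond as well. The cyano group and the nitro group take no part in the drawn bond changes. The two products differ in the ring order: in one, C2 stands between C7 and N3, and in the other, C7 stands between C2 and N3.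

Three questions are open. How far have the new bonds come at each transition state? How high is each barrier? Can a winner be named from those barriers?

Progress along a path can be read from the bonds, and the bond orders are of Wiberg's kind, in the IAO basis, at B3LYP-D3(BJ)/def2-SVP. Take the substituted carbon at terminal nitrogen path, where the reacting atoms form a ring of five atoms at the saddle point. Of its two new bonds, N3-C2 has made 35% of its change in bond order at the transition state of the substituted carbon at terminal nitrogen path, and N9-C7 has made 37% of its change in bond order. For the pair, the two forming bonds have made 36% of their change in bond order on average.

The substituted carbon at substituted nitrogen path also has a ring of five reacting atoms at its saddle point, built from the other pairing. Of these two new bonds, N3-C7 has made 32% of its change in bond order at the transition state of the substituted carbon at substituted nitrogen path, and N9-C2 has made 41% of its change in bond order. For this pair, the two forming bonds have made 37% of their change in bond order on average.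

Now the heights of the two saddle points. Energies are given in electronic energy at ωB97M-V/def2-TZVP//B3LYP-D3(BJ)/def2-SVP in the gas phase and a barrier is counted from the separated molecules, unless something else is named. In the calculation, the barrier in electronic energy above the separated molecules at ωB97M-V/def2-TZVP//B3LYP-D3(BJ)/def2-SVP in the gas phase on the substituted carbon at substituted nitrogen path, 18.5 kcal/mol, and that on the substituted carbon at terminal nitrogen path, 18.1 kcal/mol, are about the same. Put as a single gap, the barrier in electronic energy above the separated molecules at ωB97M-V/def2-TZVP//B3LYP-D3(BJ)/def2-SVP in the gas phase of the substituted carbon at terminal nitrogen path and that of the substituted carbon at substituted nitrogen path lie 0.4 kcal/mol apart, which counts as about the same. As for a verdict, the substituted carbon at terminal nitrogen path and the substituted carbon at substituted nitrogen path lie too close to name a winner.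

What, then, sets the two transition states apart? Take their position along the path: the transition state is early in both paths. Taking the forming bonds of each path as a pair, the mean share of their change in bond order that the two forming bonds have made at the transition state of the substituted carbon at substituted nitrogen path, 37%, and that at the transition state of the substituted carbon at terminal nitrogen path, 36%, are about the same. How evenly do the two forming bonds share the change on each path? Here the synchronicity at the transition state of the substituted carbon at terminal nitrogen path, 0.96, is larger than that at the transition state of the substituted carbon at substituted nitrogen path, 0.88.

The two ring products remain to be compared, and the reaction energy in electronic energy between the separate, relaxed molecules of the two sides at ωB97M-V/def2-TZVP//B3LYP-D3(BJ)/def2-SVP in the gas phase on the substituted carbon at substituted nitrogen path, -30.9 kcal/mol, and that on the substituted carbon at terminal nitrogen path, -31.8 kcal/mol, are about the same. The comparison ends with the method used for the geometries, where the barrier in electronic energy above the separated molecules at B3LYP-D3(BJ)/def2-SVP in the gas phase on the substituted carbon at substituted nitrogen path, 12.0 kcal/mol, and that on the substituted carbon at terminal nitrogen path, 11.9 kcal/mol, are about the same.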